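`CO[c:2]1[cH:5][cH:8]o[cH:7]1.C1CC1[CH:6]=[O:9]`

One position varies in this set: the group on C6, the carbonyl carbon of the aldehyde partner. Six groups get tried there: cyclopropyl (`O=CC1CC1`), methoxycarbonyl (`COC(=O)C=O`), methyl (`CC=O`), ethyl (`CCC=O`), methoxymethyl (`COCC=O`) and trifluoromethyl (`O=CC(F)(F)F`). The other partner stays the same throughout: `CO[c:2]1[cH:5][cH:8]o[cH:7]1`, a five-membered ring with one oxygen and a methoxy group on C2. In that ring C7 is joined to the ring oxygen and to C2, and C8 is joined to the ring oxygen and to C5. The atom labels are the same in all six members, so one set of names serves for the whole series.

Written out for the cyclopropyl member, the step is `CO[c:2]1[cH:5][cH:8]o[cH:7]1.C1CC1[CH:6]=[O:9]>>CO[C:2]1=[CH:5][C@H:8]2O[C@@H:7]1[C@@H:6](C1CC1)[O:9]2`. All six members share this bond change. Two bonds form, C7-C6 and C8-O9, and none breaks. C6-O9 drops to a single bond. C7-C2 and C5-C8 each drop to a single bond, and C2-C5 rises to a double bond. The reacting atoms C7, C6, O9, C8, C5 and C2 form a ring of six atoms at the transition state. In the drawn product the old ring oxygen remains as a bridge between C7 and C8.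

Now what differs. The varied group stands directly on C6, a reacting atom, right beside the new C7-C6 bond. The atom bound to C6 is a carbon in all six, so the sorting has to look at what that carbon carries. In the methyl, ethyl and cyclopropyl members it carries hydrogen or carbon, and in the cyclopropyl member it belongs to a three-membered ring. In the methoxymethyl member it carries one oxygen. In the trifluoromethyl member it carries three fluorines. In the methoxycarbonyl member it is itself a carbonyl carbon with two oxygens attached.

Open questions for these notes: how high is each barrier, which other quantity moves with it from member to member, and what does the transition state look like in each case?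

Before any energy, the convention: unless something else is named, an energy here is an electronic energy at ωB97M-V/def2-TZVP on geometries from B3LYP-D3(BJ)/def2-SVP in the gas phase, and a barrier is counted from the separated molecules. Start with the energy of the whole step, from the two separate partners to the bridged product. In the calculation, in rising order of the reaction energy in electronic energy between the separate, relaxed molecules of the two sides at ωB97M-V/def2-TZVP//B3LYP-D3(BJ)/def2-SVP in the gas phase: the trifluoromethyl member, -12.2 kcal/mol; the methoxycarbonyl member, -10.4 kcal/mol; the methoxymethyl member, -7.0 kcal/mol; the methyl member, -3.8 kcal/mol, and the ethyl member, -3.7 kcal/mol, about the same; the cyclopropyl member, -1.8 kcal/mol.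

Can these six values say anything about the barriers? Across the series the barrier in electronic energy above the separated molecules at ωB97M-V/def2-TZVP//B3LYP-D3(BJ)/def2-SVP in the gas phase goes up as the reaction energy in electronic energy between the separate, relaxed molecules of the two sides at ωB97M-V/def2-TZVP//B3LYP-D3(BJ)/def2-SVP in the gas phase goes up. A line through the 6 members gives the barrier in electronic energy above the separated molecules at ωB97M-V/def2-TZVP//B3LYP-D3(BJ)/def2-SVP in the gas phase a slope of 1.5 kcal/mol per kcal/mol against the reaction energy in electronic energy between the separate, relaxed molecules of the two sides at ωB97M-V/def2-TZVP//B3LYP-D3(BJ)/def2-SVP in the gas phase, with r squared 0.99 and a scatter of 0.7 kcal/mol. A fair test of such a line is to take one member out and ask the rest to place it. The one to take out here is the trifluoromethyl member. A line against the reaction energy in electronic energy between the separate, relaxed molecules of the two sides at ωB97M-V/def2-TZVP//B3LYP-D3(BJ)/def2-SVP in the gas phase that was fitted without the trifluoromethyl member puts the barrier in electronic energy above the separated molecules at ωB97M-V/def2-TZVP//B3LYP-D3(BJ)/def2-SVP in the gas phase of that member at 7.6 kcal/mol, which came out 0.9 kcal/mol too low.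

Now all six barriers side by side. In rising order of the barrier in electronic energy above the separated molecules at ωB97M-V/def2-TZVP//B3LYP-D3(BJ)/def2-SVP in the gas phase: the trifluoromethyl member, 8.5 kcal/mol; the methoxycarbonyl member, 9.6 kcal/mol; the methoxymethyl member, 16.4 kcal/mol; the ethyl member, 20.7 kcal/mol, and the methyl member, 20.8 kcal/mol, about the same; the cyclopropyl member, 22.5 kcal/mol.

Does the reaction energy go along with the barrier in every pair of members?

Among the six members, in every pair that differs in both, the lower barrier in electronic energy above the separated molecules at ωB97M-V/def2-TZVP//B3LYP-D3(BJ)/def2-SVP in the gas phase goes with the lower reaction energy between the separate, relaxed molecules of the two sides.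

Next comes the transition state itself. One definition to keep at hand for it: the bond orders are of Wiberg's kind, in the IAO basis, at B3LYP-D3(BJ)/def2-SVP. Where on the path does the saddle point stand? The transition state is central in all six members.

Take the trifluoromethyl member as a close-up. Its optimised structure has C7-C6 at 1.83 Å and C8-O9 at 2.12 Å at the transition state of the trifluoromethyl member. How far have the two new bonds come between them? Here on average the two forming bonds stand at 49% of their change in bond order. And which of the two has come further? At the transition state of the trifluoromethyl member, C7-C6 is further along than C8-O9.

The same questions go to the methoxycarbonyl member, with its carbonyl carbon on C6. Its saddle point shows C7-C6 at 1.87 Å and C8-O9 at 2.01 Å at the transition state of the methoxycarbonyl member. For the bond orders, on average the two forming bonds stand at 52% of their change in bond order. Which bond has come further there? C7-C6 is further along than C8-O9 at the transition state of the methoxycarbonyl member.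

How evenly do the two bonds change across all six members? In rising order of the synchronicity at the transition state: the trifluoromethyl member, 0.67; the methoxymethyl member, 0.73, and the methyl member, 0.74, and the cyclopropyl member, 0.75, and the ethyl member, 0.75, and the methoxycarbonyl member, 0.78, about the same.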